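The groups on the reacting atoms can be read from the step as drawn, `CC(C)c1cc[c:7]([O:6][C:1](C)=[S:2])cc1>>CC(C)c1cc[c:7]([S:2][C:1](C)=[O:6])cc1`. As drawn, from left to right, this step is a 1,3 shift of an aryl group from oxygen to sulfur in O-aryl thiono compounds. In the reactant, C7 is a carbon of a benzene ring, and the ring bears an isopropyl group at the position para to C7. The two ring carbons next to C7 each bear a hydrogen. C7 carries O6, a singly bonded oxygen that links the ring to C1. C1 bears three groups: O6, a methyl group and S2, to which it is drawn with a double bond. S2 is bonded to C1 alone, and O6 and C1 stand between it and C7 in an open chain. Two bonds are redrawn at the ring carbon: C7-S2 forms and C7-O6 breaks. Within the chain, O6-C1 rises to a double bond and C1-S2 drops to a single bond. In the product, `C[C:1](=[O:6])[S:2][c:7]1ccc(C(C)C)cc1`, the ring carbon C7 bears sulfur, S2 bridges C7 and C1, and O6 is the terminal atom on C1.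

The class here is one where one molecule passes through the saddle point; the barriers stand above the reactant at its lowest located minimum, and B3LYP-D3(BJ)/def2-SVP supplied energies, geometries and harmonic frequencies, for an ideal gas at 298.15 K and 1 atm. Three terms lead from the electronic barrier to the free energy of activation: zero-point energy, thermal enthalpy, and minus the temperature times the entropy, each as a change. A barrier of 41.3 kcal/mol in free energy stands beside this step's electronic barrier of 42.5 kcal/mol: the correction is -1.2 kcal/mol. With 253 of the class's steps counted the median correction is -1.1 kcal/mol; four in five range from -1.8 kcal/mol to -0.4 kcal/mol; the step told here lies inside that range. With only the electronic barrier of a further step in hand: take off 1.1 kcal/mol, keep 0.7 kcal/mol as margin; at least four of five counted steps lay inside. The rule's answer for this step is 41.4 kcal/mol, the calculated barrier 41.3 kcal/mol; they part by 0.1 kcal/mol: inside the margin.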